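`C[C:9](C)(/[CH:2]=[CH:1]/c1ccc(Cl)cc1)[O:7][C:4]#[N:6]`

Note to self: read the drawing before anything else. C9 carries two methyl groups and O7, and O7 is joined to C4, the carbon of the cyano group, whose nitrogen is N6. C2 sits next to C9 and is double-bonded to C1, and C1 bears one hydrogen and a chloro-substituted aryl ring. The reaction as drawn: `C[C:9](C)(/[CH:2]=[CH:1]/c1ccc(Cl)cc1)[O:7][C:4]#[N:6]>>C[C:9](C)=[CH:2][C@@H:1](c1ccc(Cl)cc1)[N:6]=[C:4]=[O:7]`. The step drawn here, read from left to right, is a [3,3]-sigmatropic rearrangement of an allylic cyanate or thiocyanate to an isocyanate or isothiocyanate.

N6-C1 forms and O7-C9 breaks. C4-O7 and C9-C2 each rise to a double bond, C4-N6 drops to a double bond, and C2-C1 drops to a single bond. At the transition state the reacting atoms form a ring of six atoms.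

The forecaster pictured a single transition state with no intermediate, and it expected a path of one stage. The forecaster thought that O7-C9 would be weak at a tertiary carbon, and it reasoned that the aryl ring on C1 would stabilise whatever built up at that end. From this it expected cleavage of O7-C9 to run ahead of formation of N6-C1. The forecaster reasoned that a strongly downhill change would pull the transition state toward the reactant side. It expected considerable bond breaking there as well, and it concluded that the transition state would be central. The forecaster argued that a tertiary C9 and a benzylic C1 should make this one of the easier cases of its class.

Now the path itself: here the level is B3LYP-D3(BJ)/def2-SVP in the gas phase, energies are told in electronic energy and a barrier is measured from the minimum at the reactant end of the path, save where something else is named. Bond orders are Wiberg bond orders in the IAO basis and charges are IAO charges. The two bonds to watch are N6-C1 and O7-C9, and the point at 1% of the stretch of the path in which the bonds change has an electronic energy at B3LYP-D3(BJ)/def2-SVP in the gas phase of 3.8 kcal/mol above the minimum at the reactant end of the path, with 2.90 Å for N6-C1 (bond order 0.02), 1.60 Å for O7-C9 (0.70).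

Where does the transition state lie? The transition state lies at 33% of the stretch of the path in which the bonds change. At the transition state, O7-C9 is further along than N6-C1. The blind forecast that the transition state would be central holds: early or late is judged here by the bond orders: on average the two forming and breaking bonds have come 42% of their way at the transition state (early under 40%, late over 60%), which makes it central; the place on the way, in per cent of the stretch, is a second measure.

On the energy scale, the calculation shows a barrier of 14.8 kcal/mol at ωB97M-V/def2-TZVP//B3LYP-D3(BJ)/def2-SVP in the gas phase, in electronic energy, above the minimum at the reactant end of the path. Beside it stands a barrier of 8.7 kcal/mol at B3LYP-D3(BJ)/def2-SVP in the gas phase, in electronic energy, above the minimum at the reactant end of the path. The blind forecast of 20.0 kcal/mol for the barrier in electronic energy above the minimum at the reactant end of the path at B3LYP-D3(BJ)/def2-SVP in the gas phase turned out 11.3 kcal/mol too high.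

Do N6-C1 and O7-C9 change together or one after the other? The blind forecast that O7-C9 would change before N6-C1 along the path holds: along the path N6-C1 lags behind O7-C9. O7-C9 reaches half of its change at 20% of the stretch of the path in which the bonds change, and N6-C1 reaches half of its change at 73% of that stretch.

And the shape of the whole stretch? The blind forecast that the path would run in one stage does not hold: the path runs in two stages through a single transition state, with no minimum between them.

Beyond the transition state, the bonds to read again are N6-C1 and O7-C9: the point at 51% of the stretch of the path in which the bonds change has an electronic energy at B3LYP-D3(BJ)/def2-SVP in the gas phase of 7.7 kcal/mol above the minimum at the reactant end of the path, with 2.38 Å for N6-C1 (bond order 0.22), 2.42 Å for O7-C9 (0.11). The point at 51% of that stretch is not the path's end: its energy stands 31.9 kcal/mol above the minimum at the product end of the path. The calculation gives a reaction energy of -24.2 kcal/mol at B3LYP-D3(BJ)/def2-SVP in the gas phase, in electronic energy, between the minima at the two ends of the path.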